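Bonds to make and break, read off the drawing `COC(=O)Oc1cc[c:7]([O:1]/[CH:4]=[N:2]/C)nc1>>COC(=O)Oc1cc[c:7]([N:2](C)[CH:4]=[O:1])nc1`: C7-N2 forms and C7-O1 breaks. C7 is a ring carbon of the pyridine, bonded to the ring nitrogen. On the left it holds O1, O1 is tied to C4, C4 carries one hydrogen and is double-bonded to N2, and N2 bears a methyl group. On the right C7 holds N2, N2 keeps its methyl group and its link to C4, and O1 is now the carbonyl oxygen on C4. In the same step, O1-C4 rises to a double bond and C4-N2 drops to a single bond. The carbonate group on the ring is the same on both sides of the arrow.

As drawn, from left to right, this step is a Chapman rearrangement.

So we have a saddle point to talk about, and we want to pin down its height. How high is the barrier? From which minimum do we count it? How far does the value move when we keep the structures and change the method, and how far when we put a continuum around the molecule?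

One molecule goes in and one comes out, so the count starts from a minimum of that one molecule. We need a convention before any energy: the level is ωB97M-V/def2-TZVP//B3LYP-D3(BJ)/def2-SVP in the gas phase, the energies are given in electronic energy and a barrier is counted from the reactant at its lowest located minimum, unless something else is named. On that footing the calculation finds a barrier that comes to 39.6 kcal/mol in electronic energy above the reactant at its lowest located minimum at ωB97M-V/def2-TZVP//B3LYP-D3(BJ)/def2-SVP in the gas phase.

The path has a starting point of its own, though. That second zero gives a barrier that comes to 40.6 kcal/mol in electronic energy above the minimum at the reactant end of the path at ωB97M-V/def2-TZVP//B3LYP-D3(BJ)/def2-SVP in the gas phase.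

Now we keep the optimised structures and change the method. In the calculation, the barrier in electronic energy above the reactant at its lowest located minimum in the gas phase, always with the saddle point and the minima on both sides as optimised at B3LYP-D3(BJ)/def2-SVP, comes to 40.0 kcal/mol at B3LYP-D3(BJ)/def2-SVP, 40.1 kcal/mol at B3LYP-D3(BJ)/6-31G(d), 42.8 kcal/mol at M06-2X/def2-TZVP, 40.1 kcal/mol at ωB97X-D/def2-TZVP and 39.6 kcal/mol at ωB97M-V/def2-TZVP. Each of these can be held against the value from the method that produced the geometries. We start with the same functional on the other basis set: going from B3LYP-D3(BJ)/def2-SVP to B3LYP-D3(BJ)/6-31G(d)//B3LYP-D3(BJ)/def2-SVP, in electronic energy in the gas phase, moves the barrier, counted from the reactant at its lowest located minimum, by 0.1 kcal/mol: the two values count as about the same. We go on with one more swap: going from B3LYP-D3(BJ)/def2-SVP to ωB97X-D/def2-TZVP//B3LYP-D3(BJ)/def2-SVP, in electronic energy in the gas phase, moves the barrier, counted from the reactant at its lowest located minimum, by 0.1 kcal/mol: the two values count as about the same. And then the next one: going from B3LYP-D3(BJ)/def2-SVP to M06-2X/def2-TZVP//B3LYP-D3(BJ)/def2-SVP, in electronic energy in the gas phase, raises the barrier, counted from the reactant at its lowest located minimum, by 2.8 kcal/mol.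

Last comes the surrounding medium, two of them, each treated with two continuum models. For the first medium, at B3LYP-D3(BJ)/def2-SVP, in electronic energy, a conductor-like polarizable continuum model of acetonitrile in place of the gas phase lowers the barrier, counted from the reactant at its lowest located minimum, by 2.6 kcal/mol, and at B3LYP-D3(BJ)/def2-SVP, in electronic energy, the SMD (solvation model based on density) continuum model of acetonitrile in place of the gas phase lowers the barrier, counted from the reactant at its lowest located minimum, by 3.1 kcal/mol. Then we turn to the other medium: at B3LYP-D3(BJ)/def2-SVP, in electronic energy, a conductor-like polarizable continuum model of toluene in place of the gas phase lowers the barrier, counted from the reactant at its lowest located minimum, by 1.4 kcal/mol, and at B3LYP-D3(BJ)/def2-SVP, in electronic energy, the SMD (solvation model based on density) continuum model of toluene in place of the gas phase lowers the barrier, counted from the reactant at its lowest located minimum, by 1.9 kcal/mol.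

Where does the step lead? The step has a -20.9 kcal/mol reaction energy in electronic energy between the minima at the two ends of the path at ωB97M-V/def2-TZVP//B3LYP-D3(BJ)/def2-SVP in the gas phase. The same step shows a -24.9 kcal/mol reaction energy in electronic energy between the minima at the two ends of the path at B3LYP-D3(BJ)/def2-SVP in the gas phase.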